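Start with the bonds at stake in `N#Cc1cccc([C:5]([C:4]2=[C:7]([CH3:8])CCC2)=[O:2])c1>>N#Cc1cccc(/[C:5](=[C:4]2\CCC[C:7]2=[CH2:8])[OH:2])c1`. H8-O2 forms. H8-C8 breaks. Reading it the way I read any scheme, I see a methyl carbon, C8, on the ring carbon C7, and a ketone carbon, C5, on the ring carbon C4, with C4 and C7 joined by the ring double bond. C4 and C7 belong to a five-membered carbon ring, and the aryl group on C5 carries a cyano group that the drawing leaves alone. H8 travels from C8 to O2, and the drawn double bonds move: C8-C7 rises to a double bond, C4-C5 rises to a double bond, C7-C4 drops to a single bond and C5-O2 drops to a single bond.

As drawn, from left to right, this step is a [1,5] sigmatropic shift of hydrogen from a methyl group, cis to the carbonyl group, to the oxygen of an enone or enal, giving a dienol.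

What I want to know is plain. How high is the barrier, and how much does that figure depend on the level used? What reaction energy goes with it at each level? The saddle point and the minima on both sides were optimised at B3LYP-D3(BJ)/def2-SVP, and every other level here is a single point on those geometries.

The setting, unless another is named: electronic energy, B3LYP-D3(BJ)/def2-SVP, the gas phase, with a barrier measured from the reactant at its lowest located minimum. Moving H8 across to O2 meets a barrier of 28.7 kcal/mol at B3LYP-D3(BJ)/def2-SVP in the gas phase, in electronic energy, above the reactant at its lowest located minimum. The step carries a 12.3 kcal/mol reaction energy at B3LYP-D3(BJ)/def2-SVP in the gas phase, in electronic energy, between the reactant and the product, each at its lowest located minimum.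

The next single point changes the basis set alone. Now the same hydrogen shift meets a barrier of 32.7 kcal/mol at B3LYP-D3(BJ)/6-31G(d)//B3LYP-D3(BJ)/def2-SVP in the gas phase, in electronic energy, above the reactant at its lowest located minimum. With it comes a 16.9 kcal/mol reaction energy at B3LYP-D3(BJ)/6-31G(d)//B3LYP-D3(BJ)/def2-SVP in the gas phase, in electronic energy, between the reactant and the product, each at its lowest located minimum. As for the shift, with B3LYP-D3(BJ)/def2-SVP as the reference, B3LYP-D3(BJ)/6-31G(d)//B3LYP-D3(BJ)/def2-SVP gives a barrier, counted from the reactant at its lowest located minimum, that is 4.0 kcal/mol higher, in electronic energy in the gas phase.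

Then the functional changes, with that basis set kept. The saddle point now stands at a barrier of 34.0 kcal/mol at M06-2X/6-31G(d)//B3LYP-D3(BJ)/def2-SVP in the gas phase, in electronic energy, above the reactant at its lowest located minimum. The step carries a 14.9 kcal/mol reaction energy at M06-2X/6-31G(d)//B3LYP-D3(BJ)/def2-SVP in the gas phase, in electronic energy, between the reactant and the product, each at its lowest located minimum. With B3LYP-D3(BJ)/def2-SVP as the reference, M06-2X/6-31G(d)//B3LYP-D3(BJ)/def2-SVP gives a barrier, counted from the reactant at its lowest located minimum, that is 5.3 kcal/mol higher, in electronic energy in the gas phase.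

Keeping that functional, I turn to the triple-zeta basis set. Here the calculation has a barrier of 31.8 kcal/mol at M06-2X/def2-TZVP//B3LYP-D3(BJ)/def2-SVP in the gas phase, in electronic energy, above the reactant at its lowest located minimum. Alongside stands a 10.6 kcal/mol reaction energy at M06-2X/def2-TZVP//B3LYP-D3(BJ)/def2-SVP in the gas phase, in electronic energy, between the reactant and the product, each at its lowest located minimum. With B3LYP-D3(BJ)/def2-SVP as the reference, M06-2X/def2-TZVP//B3LYP-D3(BJ)/def2-SVP gives a barrier, counted from the reactant at its lowest located minimum, that is 3.1 kcal/mol higher, in electronic energy in the gas phase.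

Another functional on that basis set comes next. The hydrogen shift now meets a barrier of 28.3 kcal/mol at PBE0-D3(BJ)/def2-TZVP//B3LYP-D3(BJ)/def2-SVP in the gas phase, in electronic energy, above the reactant at its lowest located minimum. With it comes an 11.9 kcal/mol reaction energy at PBE0-D3(BJ)/def2-TZVP//B3LYP-D3(BJ)/def2-SVP in the gas phase, in electronic energy, between the reactant and the product, each at its lowest located minimum. With B3LYP-D3(BJ)/def2-SVP as the reference, PBE0-D3(BJ)/def2-TZVP//B3LYP-D3(BJ)/def2-SVP moves the barrier, counted from the reactant at its lowest located minimum, by no more than 0.4 kcal/mol, in electronic energy in the gas phase: the two values count as about the same.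

One level remains, and it uses the basis set of the optimisation with a different functional. The saddle point stands at a barrier of 31.4 kcal/mol at ωB97X-D/def2-SVP//B3LYP-D3(BJ)/def2-SVP in the gas phase, in electronic energy, above the reactant at its lowest located minimum. The step carries a 13.9 kcal/mol reaction energy at ωB97X-D/def2-SVP//B3LYP-D3(BJ)/def2-SVP in the gas phase, in electronic energy, between the reactant and the product, each at its lowest located minimum. With B3LYP-D3(BJ)/def2-SVP as the reference, ωB97X-D/def2-SVP//B3LYP-D3(BJ)/def2-SVP gives a barrier, counted from the reactant at its lowest located minimum, that is 2.7 kcal/mol higher, in electronic energy in the gas phase.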